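`C[CH2:3][OH:4].C[C:8](C)=[N:7]c1ccc(Br)cc1>>C[CH:3]=[O:4].C[CH:8](C)[NH:7]c1ccc(Br)cc1`

`C[CH2:3][OH:4].C[C:8](C)=[N:7]c1c(F)c(F)c(F)c(F)c1F>>C[CH:3]=[O:4].C[CH:8](C)[NH:7]c1c(F)c(F)c(F)c(F)c1F`

The two reactions drawn here belong to one class: read from left to right, each is an uncatalysed transfer of two hydrogens from an alcohol to an imine.

The single change between the two structures is the aryl group on N7. The 4-bromophenyl member has a benzene ring with one bromine on the ring carbon opposite the carbon bonded to N7, plus four ring hydrogens. The pentafluorophenyl member has a benzene ring with fluorine on all five ring carbons that do not bear N7. Note for later: in both members the ring is bonded directly to N7, so the changed group sits on a reacting atom, and none of its own atoms carries a label. Everything else in the two drawings is identical. The alcohol is ethanol: C3 carries a methyl group, the oxygen O4 with its hydrogen H4, and two hydrogens, one of them H3. The imine has C8 carrying two methyl groups and joined to N7 by a double bond. Two bonds break: H3-C3 and O4-H4. Two bonds form: H3-C8 and H4-N7. C3-O4 rises to a double bond, and C8-N7 drops to a single bond. One product is acetaldehyde, with O4 as its carbonyl oxygen on C3. The other is a secondary amine: N7 carries the former H4, the aryl ring and C8, and C8 is the centre of an isopropyl group, with the former H3 and the two methyl groups.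

The two barriers have the same kind of zero: the separated molecules; both kinds of energy rest on the geometries computed at B3LYP-D3(BJ)/def2-SVP, and the harmonic frequencies are computed there too; all barriers here come from one level, B3LYP-D3(BJ)/def2-SVP, in the gas phase; two barriers that lie 1.0 kcal/mol or less apart count as too close to call; to get the zero-point-corrected energy, the harmonic vibrations' zero-point energy is added to the electronic energy.

In electronic energy one finds a barrier of 17.6 kcal/mol for the 4-bromophenyl member and of 21.2 kcal/mol for the pentafluorophenyl member; the gap is 3.6 kcal/mol, and the lower barrier is the 4-bromophenyl member's.

In the zero-point-corrected energy the barrier is 16.3 kcal/mol for the 4-bromophenyl member and 18.9 kcal/mol for the pentafluorophenyl member; the 4-bromophenyl member's is the lower by 2.6 kcal/mol.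

The barriers move by -1.3 kcal/mol for the 4-bromophenyl member and by -2.3 kcal/mol for the pentafluorophenyl member between electronic energy and the zero-point-corrected energy; the pentafluorophenyl member's barrier less the 4-bromophenyl member's makes a gap of +3.6 kcal/mol before the change and of +2.6 kcal/mol after, a move of 1.0 kcal/mol.

Among 192 counted pairs that 189 reactions of the class form, the same change of the kind of energy moves a barrier by 1.6 kcal/mol in the median and a pair's gap by 0.2 kcal/mol, sizes without sign; eight of ten gaps move by 0.6 kcal/mol or less; of the 103 pairs whose gap is called in electronic energy, the order in the zero-point-corrected energy is the same in 94, the reverse in none and too close to call in 9; the class's count takes in this pair too.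

If a further pair of this class is in question, take the gap in electronic energy as the estimate of the gap in the zero-point-corrected energy, usually to within 0.6 kcal/mol; the barriers themselves move at least twice as far: 1.6 kcal/mol in the median against 0.2 kcal/mol; the 0.6 kcal/mol comes from the spread of the gaps' moves and says nothing of the error of the harmonic treatment.

For this pair the gap's move is 1.0 kcal/mol: beyond the 0.6 kcal/mol that covers eight cases of ten; the 4-bromophenyl member has the lower barrier in electronic energy and in the zero-point-corrected energy alike: the order holds.

How often such an estimate holds was counted on some computed cases of the class; for further cases it may hold less often.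

Outside that comparison, on the same geometries, the more reliable ωB97M-V/def2-TZVP gives electronic barriers of 29.1 kcal/mol for the 4-bromophenyl member and 32.6 kcal/mol for the pentafluorophenyl member.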